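The forecaster's first look fell on this drawing: `CC[C:5](=O)[O:6]/[C:7](C)=[N:1]/c1ccccc1>>CC[C:5](=O)[N:1](c1ccccc1)[C:7](C)=[O:6]`. The forecaster thought at once of the propanoyl group on O6, which would have to walk across to N1.

The step drawn here, read from left to right, is a Mumm rearrangement.

On the left, C5 carries the ethyl group and its carbonyl oxygen, and it is bonded to O6. O6 is bonded to C7, which bears a methyl group and is double-bonded to N1, and N1 bears the phenyl ring. On the right, N1 holds three groups: the phenyl ring, the propanoyl group through C5 and the acetyl group through C7. So N1-C5 forms and O6-C5 breaks. C7-O6 rises to a double bond, and C7-N1 drops to a single bond. The carbonyl oxygen on C5 stays where it is in the drawing, and the ethyl group, the methyl group and the phenyl ring come through unchanged.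

The forecaster reasoned that the lone pair on N1 would attack C5 while O6-C5 gave way. It pictured a compact ring of N1, C7, O6 and C5, with C7 as a hinge that would keep the two ends close together. The forecaster thought the phenyl ring on N1 would draw off some of the lone pair and temper the attack. It judged C5 to be an ordinary acyl carbon next to an ethyl group. The main cost was expected to lie in bending the fragment around C7 and in pyramidalizing C5 within that tight ring. The forecaster expected those costs to set the height of the barrier, with no catalyst or proton relay to help. The forecaster guessed a length for N1-C5 and a length for O6-C5 at the saddle point. It pictured both bonds partway through their change, so that the transition state would be central.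

Now the optimised structures, beginning with the bond that has to go. The reactant has O6-C5 measuring 1.39 Å at the reactant end of the path. The saddle point then has O6-C5 measuring 1.78 Å at the transition state. The forecast of 1.80 Å for O6-C5 proved 0.02 Å too long, which counts as a hit.

The incoming bond is next. The product has N1-C5 measuring 1.43 Å at the product end of the path. On the way there, the saddle point has N1-C5 measuring 1.93 Å at the transition state. The forecast of 1.90 Å for N1-C5 proved 0.03 Å too short, which counts as a hit.

Lengths are one measure, and a chemist also wants to know how far each bond has come. Bond orders are Wiberg bond orders in the IAO basis and charges are IAO charges, at B3LYP-D3(BJ)/def2-SVP. The saddle point carries an N1-C5 bond order of 0.40 at the transition state and an O6-C5 bond order of 0.46. Around the hinge carbon, the same structure has a C7-O6 bond order of 1.32 and a C7-N1 bond order of 1.50. Set against the two ends of the path, N1-C5 has made 37% of its change in bond order, and O6-C5 has made 53% of its change in bond order. The two forming and breaking bonds have made 45% of their change in bond order on average, with a synchronicity of 0.83 at the transition state. The blind forecast that the transition state would be central holds: the transition state is central.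

The charges on the three atoms in the exchange come next. The calculation places O6 with a charge of -0.33 e at the reactant end of the path and O6 with a charge of -0.43 e at the transition state. The incoming nitrogen shows N1 with a charge of -0.32 e at the reactant end of the path and N1 with a charge of -0.28 e at the transition state. The third pair is C5 with a charge of 0.53 e at the reactant end of the path and C5 with a charge of 0.50 e at the transition state.

That leaves the energies. For these, unless the sentence names something else, read every energy as free energy (low modes after Grimme, 1 M) at ωB97M-V/def2-TZVP on geometries from B3LYP-D3(BJ)/def2-SVP in the gas phase and every barrier as measured from the reactant at its lowest located minimum. The step as a whole comes with a reaction energy of -11.0 kcal/mol at ωB97M-V/def2-TZVP//B3LYP-D3(BJ)/def2-SVP in the gas phase, in free energy (low modes after Grimme, 1 M), between the reactant and the product, each at its lowest located minimum.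

What does a surrounding medium do to the barrier? For one solvent, the barrier, counted from the reactant at its lowest located minimum, moves by 0.7 kcal/mol on the way from the gas phase into a conductor-like polarizable continuum model of acetonitrile, at B3LYP-D3(BJ)/def2-SVP, in electronic energy: the two values count as about the same. In a second treatment of that solvent, the barrier, counted from the reactant at its lowest located minimum, falls by 1.3 kcal/mol on the way from the gas phase into the SMD (solvation model based on density) continuum model of acetonitrile, at B3LYP-D3(BJ)/def2-SVP, in electronic energy. For the other solvent, the barrier, counted from the reactant at its lowest located minimum, moves by 0.3 kcal/mol on the way from the gas phase into a conductor-like polarizable continuum model of toluene, at B3LYP-D3(BJ)/def2-SVP, in electronic energy: the two values count as about the same. In its second treatment, the barrier, counted from the reactant at its lowest located minimum, falls by 1.4 kcal/mol on the way from the gas phase into the SMD (solvation model based on density) continuum model of toluene, at B3LYP-D3(BJ)/def2-SVP, in electronic energy.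

The last question is how high the climb is. With the saddle point and the minima on both sides kept as optimised at B3LYP-D3(BJ)/def2-SVP, the barrier in free energy (low modes after Grimme, 1 M) above the reactant at its lowest located minimum in the gas phase comes to 18.1 kcal/mol at B3LYP-D3(BJ)/def2-SVP, 19.2 kcal/mol at B3LYP/6-31G(d), 22.4 kcal/mol at M06-2X/6-311+G(d,p), 20.6 kcal/mol at ωB97X-D/def2-SVP and 20.6 kcal/mol at ωB97M-V/def2-TZVP. The blind forecast of 28.0 kcal/mol for the barrier in free energy (low modes after Grimme, 1 M) above the reactant at its lowest located minimum at ωB97M-V/def2-TZVP//B3LYP-D3(BJ)/def2-SVP in the gas phase proved 7.4 kcal/mol too high.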